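`CC(=O)OC[C:7]#[N+:6][CH-:9][C:3](C)=[CH2:2]>>CC(=O)OC[C:7]1=[N:6][CH:9]=[C:3](C)[CH2:2]1`

`COC(=O)c1ccc([C:7]#[N+:6][CH-:9][C:3](C)=[CH2:2])cc1>>COC(=O)c1ccc([C:7]2=[N:6][CH:9]=[C:3](C)[CH2:2]2)cc1`

One class holds both reactions shown: taken from left to right as drawn, either one is a 1,5-electrocyclisation of a C-vinyl nitrile ylide.

The single change between the two structures is the group on C7: an acetoxymethyl group in the acetoxymethyl member, a 4-(methoxycarbonyl)phenyl group in the 4-(methoxycarbonyl)phenyl member. On the left-hand side of each reaction stands an open chain. C7 is joined by a triple bond to N6, which carries a formal positive charge; N6 is bonded to C9, which carries a formal negative charge; C9 is bonded to C3, and C3 is joined by a double bond to the methylene carbon C2. On the right-hand side stands a neutral five-membered ring with one nitrogen atom in it. The new bond is C7-C2, which closes that ring. C9-C3 rises to a double bond, and C3-C2 drops to a single bond. Between C7 and N6, the triple bond of the left-hand side is drawn as a double bond on the right-hand side, and the two formal charges are gone. No two atoms bonded on the left-hand side are left unbonded on the right-hand side. The varied group stands directly on C7, an atom whose bonds change, on both sides of each reaction. In the acetoxymethyl member a methylene carbon is the atom bonded to C7, with the acetate ester beyond it; in the 4-(methoxycarbonyl)phenyl member a benzene ring carbon is bonded to C7, with the methyl ester in the para position of that ring.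

Lower means further towards the negative; at 1.0 kcal/mol or less apart, two reaction energies are too close to call; right-hand side less left-hand side, taken between the reactant and the product, each at its lowest located minimum: that is either member's reaction energy; the four reaction energies are computed at B3LYP-D3(BJ)/def2-SVP for the gas phase; neither kind of energy has structures of its own: structures and harmonic frequencies are those of B3LYP-D3(BJ)/def2-SVP; the conditions behind a free energy are an ideal gas at 1 atm for each molecule, and 298.15 K. For the reaction energy in electronic energy the calculation returns -38.9 kcal/mol for the acetoxymethyl member and -43.3 kcal/mol for the 4-(methoxycarbonyl)phenyl member: the 4-(methoxycarbonyl)phenyl member is lower in reaction energy by 4.4 kcal/mol. In free energy the reaction energy of the acetoxymethyl member is -35.9 kcal/mol and that of the 4-(methoxycarbonyl)phenyl member -39.4 kcal/mol; the 4-(methoxycarbonyl)phenyl member's reaction energy is the lower of the two, by 3.5 kcal/mol. The 4-(methoxycarbonyl)phenyl member's reaction energy less the acetoxymethyl member's equals the energy of an exchange on paper, in which the 4-(methoxycarbonyl)phenyl member's reaction runs forwards and the acetoxymethyl member's backwards. The step from electronic energy to free energy changes the reaction energy of the acetoxymethyl member by +3.0 kcal/mol and that of the 4-(methoxycarbonyl)phenyl member by +3.9 kcal/mol; the difference reads -4.4 kcal/mol in electronic energy and -3.5 kcal/mol in free energy and so changes by 0.9 kcal/mol. From 108 reactions of this class 121 pairs were formed and counted: signs aside, the median is 3.9 kcal/mol for a reaction energy's shift and 0.7 kcal/mol for a difference's change, and 1.1 kcal/mol bounds the change in eight pairs out of ten; a lower member can be named in electronic energy in 82 pairs: in free energy the same member is lower in 79, the other in none, and the call is too close in 3; the pairs counted for the class include this pair. Given a further pair from this class, the difference in electronic energy is kept as the estimate in free energy, with 1.1 kcal/mol either way covering eight cases out of ten; in 79 of the 82 ranked pairs the lower member stays the same; one reaction energy alone shifts by 3.9 kcal/mol in the median, at least double the 0.7 kcal/mol of a difference; the 1.1 kcal/mol reflects how the differences scatter, not how accurate the harmonic treatment is. In this pair the difference changes by 0.9 kcal/mol, within the rule's 1.1 kcal/mol; and the 4-(methoxycarbonyl)phenyl member keeps the lower reaction energy from electronic energy to free energy.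

How often such an estimate holds was counted on some computed cases of the class; for further cases it may hold less often.

On the same geometries the more reliable ωB97M-V/def2-TZVP gives electronic reaction energies of -46.6 kcal/mol for the acetoxymethyl member and -51.0 kcal/mol for the 4-(methoxycarbonyl)phenyl member.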